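Which bonds have to be made and broken in this step, `[H]/[N:5]=[CH:4]\C.C=[CH:1][CH:3](C)[NH2:7]>>[H]/[N:7]=[CH:3]/C.C=[CH:1][CH:4](C)[NH2:5]`? C4-C1 and N5-H7 form, C1-C3 and H7-N7 break. The steps of its class are taken from two public data sets and computed anew: those in which the same pattern of bonds between the same elements forms, breaks and changes in order.

Take the two molecules one at a time. The left-hand molecule is ethanimine: C4 bears a hydrogen and a methyl group and is double-bonded to N5, and N5 carries one hydrogen, drawn on the same side of the double bond as the methyl group. The right-hand molecule is a primary amine. Its C3 bears a hydrogen, a methyl group, the amino nitrogen N7 and C1, and C1 is the inner carbon of a vinyl group, with one hydrogen and a double bond to a methylene end. N7 carries two hydrogens, and H7 is one of them.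

What moves, then? Two things pass between the molecules. The vinyl group passes from C3 to C4, attached through C1, and H7 passes from N7 to N5. The double bond of the vinyl group is drawn on both sides of the arrow. And the bonds that neither form nor break? C3-N7 rises to a double bond, and C4-N5 drops to a single bond. How many atoms take part? Six: at the saddle point the reacting atoms C1, C4, N5, H7, N7 and C3 form a ring of six atoms.

What is new on the right? C4 now bears the vinyl group and the amino nitrogen N5 with the former H7 on it, beside its methyl group and hydrogen. C3 is now the carbon of an imine, still with its methyl group and hydrogen, and the hydrogen left on N7 is drawn opposite the methyl group.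

On geometries from B3LYP-D3(BJ)/def2-SVP throughout: electronic energies in the gas phase, with barriers from the separated molecules. Between M06-2X/def2-TZVP and ωB97M-V/def2-TZVP this step's barrier moves by +2.8 kcal/mol: from 65.0 kcal/mol to 67.8 kcal/mol. For that change the class's median is +1.9 kcal/mol over 88 steps computed alike; eight of ten lie between +0.4 kcal/mol and +2.6 kcal/mol; this step lies over the upper end of that span. The barrier at M06-2X/def2-TZVP with the class's median added came within 1.5 kcal/mol of the barrier at ωB97M-V/def2-TZVP in eight of ten or more of these steps: allow for as much on a next step of the class. For this step too the sum came within the allowance: 66.9 kcal/mol, 0.9 kcal/mol from its barrier at ωB97M-V/def2-TZVP; that allowance is the span's longer side: a step can lie beyond the nearer end of the span and within the allowance; without the median added the miss is 2.8 kcal/mol; this step is one of the 88 steps counted.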